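`COc1ccc(/[CH:2]=[CH:3]/[CH2:4][B:6](Cl)Cl)cc1>>COc1ccc([C@@H:2]([CH:3]=[CH2:4])[B:6](Cl)Cl)cc1`

`C[Si](C)(C)/[CH:2]=[CH:3]/[CH2:4][B:6](Cl)Cl>>C[Si](C)(C)[C@H:2]([CH:3]=[CH2:4])[B:6](Cl)Cl`

The two reactions drawn here belong to one class: read from left to right, each is a 1,3-borotropic shift of an allylboron compound.

The single change between the two structures is the group on C2: the 4-methoxyphenyl member carries a 4-methoxyphenyl ring on that atom, and the trimethylsilyl member carries a trimethylsilyl group. The remainder of each reactant is identical, a chain of three carbon atoms with a trans double bond between C2 and C3. The methylene end, C4, bears the boron atom B6, and B6 carries two chlorine atoms. In each reaction, B6 exchanges one end of the allyl unit for the other: B6-C2 forms and B6-C4 breaks. In the same step, C3-C2 drops to a single bond and C4-C3 rises to a double bond. The varied group thus stands directly on an atom that gains a bond to boron. In the 4-methoxyphenyl member, a ring carbon is the atom joined to C2, and the methoxy group lies further off, at the ring position opposite that attachment. In the trimethylsilyl member, silicon is joined to C2 and bears three methyl groups. Each product is again an allylboron compound. Its C2 is a stereocentre bearing hydrogen, B6, the varied group and a vinyl group made up of C3 and C4, with C4 as the terminal methylene.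

Each structure is the one optimised in the gas phase, and the solvent model is laid on it by a single point; gaps of 1.0 kcal/mol or less are left uncalled; the numbers compared are electronic energies at B3LYP-D3(BJ)/def2-SVP; the two barriers have one kind of zero: the reactant at its lowest located minimum.

The barriers in the gas phase are 26.3 kcal/mol for the 4-methoxyphenyl member and 21.2 kcal/mol for the trimethylsilyl member; the trimethylsilyl member's is the lower by 5.1 kcal/mol.

In a conductor-like polarizable continuum model of acetonitrile one finds a barrier of 23.5 kcal/mol for the 4-methoxyphenyl member and of 18.4 kcal/mol for the trimethylsilyl member; the gap is 5.1 kcal/mol, and the lower barrier is the trimethylsilyl member's.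

The 4-methoxyphenyl member's barrier moves by -2.8 kcal/mol from the gas phase to the conductor-like model of acetonitrile, the trimethylsilyl member's by -2.8 kcal/mol; the gap, the trimethylsilyl member's barrier less the 4-methoxyphenyl member's, stays at -5.1 kcal/mol: no move, to the tenth.

Across 90 counted pairs of 91 reactions in this class, a single barrier moves by a median of 0.5 kcal/mol, the gap of a pair by a median of 0.2 kcal/mol, signs left aside; eight of ten gaps keep within 0.4 kcal/mol; 56 of the pairs have a gap that is called in the gas phase: in the conductor-like model of acetonitrile the order is kept in 54 of these, turned round in none and too close to call in 2; the count holds this pair too.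

Should a further pair of this class come up, the gap in the conductor-like model of acetonitrile is estimated as the gap in the gas phase, plus or minus 0.4 kcal/mol in eight cases of ten; against a gap's 0.2 kcal/mol, a barrier's own median move is 0.5 kcal/mol: twice as much or more; the 0.4 kcal/mol comes from the spread of the gaps' moves and holds nothing of the error of the continuum model.

Here the gap moves by 0.0 kcal/mol and so lies within the 0.4 kcal/mol that eight of ten keep; the trimethylsilyl member has the lower barrier in the gas phase and in the conductor-like model of acetonitrile alike: the order holds.

How often such an estimate holds was counted on some computed cases of the class; for further cases it may hold less often.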